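`COB(OC)[CH:6]=[CH2:4].C[C:5](=[O:8])[O:1][OH:2]`

Take the bonds that have to be made, C4-O2, C6-O2 and H2-O8, and the bonds that have to be broken, O2-H2 and O2-O1, and read them off this reaction: `COB(OC)[CH:6]=[CH2:4].C[C:5](=[O:8])[O:1][OH:2]>>COB(OC)[C@@H:6]1[CH2:4][O:2]1.C[C:5]([OH:8])=[O:1]`. The step drawn here, read from left to right, is an epoxidation of an alkene by a peracid (the Prilezhaev reaction).

What are the two molecules? On the left you have a vinyl group on boron, and that boron also carries two methoxy groups. The alkene is C4-C6. C6 is the carbon attached to boron and bears one hydrogen, while C4 is the methylene end. Its partner is peracetic acid. There C5 is the carbonyl carbon, with a methyl group, a double bond to O8 and a single bond to O1. O1 is joined to O2, and O2 carries H2.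

Which oxygen do you hand to the alkene? It is O2, the terminal oxygen of the peroxide chain. C4-O2 and C6-O2 form, and O2-O1 breaks. Where does H2 go? O2-H2 breaks and H2-O8 forms, so the hydrogen ends up on the oxygen that was the carbonyl oxygen. And what happens to the remaining bonds of the acid? C5-O8 drops to a single bond and O1-C5 rises to a double bond. On the other partner, C4-C6 drops to a single bond. None of the bonds at boron changes, and the methyl group on C5 stays in place.

What is new in the products? You get a three-membered ring of C4, C6 and O2, with C6 bearing boron and one hydrogen and C4 a methylene, and beside it acetic acid.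

Both barriers are electronic energies in the gas phase, counted from the separated molecules, on geometries from B3LYP-D3(BJ)/def2-SVP. Between B3LYP-D3(BJ)/def2-SVP and ωB97M-V/def2-TZVP this step's barrier moves by +13.2 kcal/mol: from 10.6 kcal/mol to 23.8 kcal/mol. Among the 149 steps of its class computed alike the median move is +12.4 kcal/mol; between +10.9 kcal/mol and +13.4 kcal/mol lie eight of ten: this step lies inside that span. What to allow for on a next step of this class computed alike: 1.5 kcal/mol around the barrier at B3LYP-D3(BJ)/def2-SVP with the class's median added, as in eight of ten or more of these steps. Held against this step: the sum, 23.0 kcal/mol, lies 0.8 kcal/mol from the barrier at ωB97M-V/def2-TZVP, 23.8 kcal/mol: inside the allowance.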